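`FC(F)[C:1]1=[C:8](c2ccccc2)[O:6][C:5](=[O:3])[C:2]1=[O:7]`

What has to be made and broken at O6-C5 and C5-C2 in `FC(F)[C:1]1=[C:8](c2ccccc2)[O:6][C:5](=[O:3])[C:2]1=[O:7]>>[O+:3]#[C-:5].FC(F)[C:1]([C:8](c1ccccc1)=[O:6])=[C:2]=[O:7]`?

The step drawn here, read from left to right, is a loss of carbon monoxide from a furan-2,3-dione to an alpha-oxoketene.

What is the starting molecule? `[O:3]=[C:5]1[O:6][C:8](c2ccccc2)=[C:1](C(F)F)[C:2]1=[O:7]` is a five-membered ring of C1, C2, C5, O6 and C8, with O6 as its one ring oxygen. C1 and C8 are joined by the ring's carbon-carbon double bond. C2 and C5 are neighbouring carbonyl carbons: C2 bears O7, and C5 bears O3 and is also bonded to O6.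

What sits at the substituted ring carbons? C1 carries a difluoromethyl group, and C8 carries a phenyl group.

Which bonds break? Two do: O6-C5 breaks, and C5-C2 breaks, which opens the ring. No bond forms between atoms drawn unbonded in the reactant.

What leaves? C5 leaves with O3 as `[C-:5]#[O+:3]`. C5-O3 rises to a triple bond, drawn with a formal negative charge on C5 and a formal positive charge on O3.

What do the other ring atoms become? They make up the open chain of `[O:7]=[C:2]=[C:1]([C:8](=[O:6])c1ccccc1)C(F)F`. O6-C8 rises to a double bond, which makes O6 a carbonyl oxygen on C8. C1-C8 drops to a single bond. C2-C1 rises to a double bond, and C1, C2 and O7 form the ketene unit.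

Every barrier here is an electronic energy at B3LYP-D3(BJ)/def2-SVP; no structure was relaxed in a solvent model: each such model acts on the gas-phase geometries as they are; a barrier is counted from the reactant at its lowest located minimum.

This step's barrier stands at 36.5 kcal/mol in a conductor-like polarizable continuum model of acetonitrile and at 37.9 kcal/mol in the SMD (solvation model based on density) continuum model of acetonitrile, a shift of +1.4 kcal/mol with the change of model.

In the class as counted, 368 steps, a median shift of +1.2 kcal/mol is found, and a span of +0.9 kcal/mol to +1.5 kcal/mol for eight of ten; this step, itself counted, lies within that span.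

For a further step that belongs to this class, add 1.2 kcal/mol to the value in the conductor-like model of acetonitrile, and the result estimates that step's barrier in the SMD model of acetonitrile; the margin on that is 0.3 kcal/mol, the span's greatest distance from the median; the margin takes up the spread of the shift: how near a continuum model comes to a real solvent is another matter.

This step's barrier by the rule is 36.5 kcal/mol plus 1.2 kcal/mol, which is 37.7 kcal/mol, and the calculation in the SMD model of acetonitrile has 37.9 kcal/mol, and that leaves 0.2 kcal/mol, inside the margin; had nothing been added, 1.4 kcal/mol would lie between the two.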